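Look at the two molecules as drawn, before anything else. The diene is `CO[C:7]1=[CH:9][CH:4]=[CH:6]C1`, and its partner is the aldehyde `FC[CH:3]=[O:1]`. The methoxy group sits on C7, at one end of the diene. At the other end stands C6, which carries a hydrogen. A ring methylene joins C6 to C7, and C9 and C4 make up the inner part of the diene. In the aldehyde, C3 bears a hydrogen and the fluoromethyl group, and O1 is its carbonyl oxygen.

What can these two molecules do? The carbon-oxygen double bond adds across the two ends of the diene, and two new bonds form. You have two ways of pairing the atoms. On the ortho paths, C7-C3 and C6-O1 form, as in `CO[C:7]1=[CH:9][CH:4]=[CH:6]C1.FC[CH:3]=[O:1]>>CO[C@@:7]12C[C@@H:6]([CH:4]=[CH:9]1)[O:1][C@H:3]2CF`. The two substituted carbons then become neighbours. On the meta paths, C6-C3 and C7-O1 form, as in `CO[C:7]1=[CH:9][CH:4]=[CH:6]C1.FC[CH:3]=[O:1]>>CO[C@:7]12C[C@H:6]([CH:4]=[CH:9]1)[C@H:3](CF)[O:1]2`. C7 then carries two oxygens. With either pairing, C3-O1 drops to a single bond, C7-C9 and C4-C6 drop to single bonds, and C9-C4 rises to a double bond. Each pairing also goes by two names, endo and exo, and that gives you four paths. On all four, the reacting atoms form a ring of six atoms at the transition state.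

So what is open? How high is each barrier? Does the name endo or exo matter within a pairing? How far has each new bond come at its transition state? To talk about that progress, you need one convention: the bond orders are of Wiberg's kind, in the IAO basis, at B3LYP-D3(BJ)/def2-SVP.

Start with the endo ortho path, which ends at `CO[C@:7]12[CH:9]=[CH:4][C@H:6](C1)[O:1][C@H:3]2CF`. Its optimised transition state has 1.97 Å for C7-C3 and 1.99 Å for C6-O1 at the transition state of the endo ortho path. How far have these bonds come? C7-C3 has covered 53% of the way to its product bond order, and C6-O1 has covered 43% of the way to its product bond order.

Now take the exo ortho path, which ends at `CO[C@@:7]12[CH:9]=[CH:4][C@@H:6](C1)[O:1][C@H:3]2CF`. Here the computed structure has 1.99 Å for C7-C3 and 2.01 Å for C6-O1 at the transition state of the exo ortho path. And the progress? C7-C3 has covered 53% of the way to its product bond order, and C6-O1 has covered 42% of the way to its product bond order.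

Turn to the other pairing. The endo meta path ends at `CO[C@@:7]12[CH:9]=[CH:4][C@@H:6](C1)[C@H:3](CF)[O:1]2`, and its saddle point has 1.91 Å for C6-C3 and 2.23 Å for C7-O1 at the transition state of the endo meta path. On this path, C6-C3 has covered 55% of the way to its product bond order, and C7-O1 has covered 24% of the way to its product bond order.

The exo meta path ends at `CO[C@@:7]12[CH:9]=[CH:4][C@@H:6](C1)[C@@H:3](CF)[O:1]2`, and there you read 1.92 Å for C6-C3 and 2.26 Å for C7-O1 at the transition state of the exo meta path. Again the progress: C6-C3 has covered 55% of the way to its product bond order, and C7-O1 has covered 23% of the way to its product bond order.

How high are these four transition states? Energies enter here. The level is ωB97M-V/def2-TZVP//B3LYP-D3(BJ)/def2-SVP in the gas phase, the energies are given in electronic energy and a barrier is counted from the separated molecules, unless something else is named. In the calculation, in rising order of the barrier in electronic energy above the separated molecules at ωB97M-V/def2-TZVP//B3LYP-D3(BJ)/def2-SVP in the gas phase: the endo meta path, 10.0 kcal/mol; the exo meta path, 11.5 kcal/mol; the endo ortho path, 19.1 kcal/mol; the exo ortho path, 21.6 kcal/mol.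

What separates the two meta forms? The barrier in electronic energy above the separated molecules at ωB97M-V/def2-TZVP//B3LYP-D3(BJ)/def2-SVP in the gas phase of the endo meta path lies 1.5 kcal/mol below that of the exo meta path. On that gap, the endo meta path is favoured over the exo meta path, of the paths computed. And across the two pairings? Among the endo forms, the barrier in electronic energy above the separated molecules at ωB97M-V/def2-TZVP//B3LYP-D3(BJ)/def2-SVP in the gas phase of the endo ortho path lies 9.1 kcal/mol above that of the endo meta path. Set the exo ortho path beside the endo meta path, and the barrier in electronic energy above the separated molecules at ωB97M-V/def2-TZVP//B3LYP-D3(BJ)/def2-SVP in the gas phase of the endo meta path lies 11.6 kcal/mol below that of the exo ortho path. The whole series spans a range of 11.6 kcal/mol between the lowest and the highest value of the barrier in electronic energy above the separated molecules at ωB97M-V/def2-TZVP//B3LYP-D3(BJ)/def2-SVP in the gas phase in the series.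

What sets the transition states apart? Ask where each one stands along its path. For the ortho pairing, the transition state of the endo ortho path is central, and the transition state of the exo ortho path is central. For the meta pairing, the transition state of the endo meta path is early, and the transition state of the exo meta path is early.

Next question: within a meta transition state, how do the two new bonds compare? At the transition state of the endo meta path, C7-O1 is less advanced than C6-C3, and at the transition state of the exo meta path, C7-O1 is less advanced than C6-C3.

Last, look at the four products you saw at the ends of the paths. From the calculation, in rising order of the reaction energy in electronic energy between the separate, relaxed molecules of the two sides at ωB97M-V/def2-TZVP//B3LYP-D3(BJ)/def2-SVP in the gas phase: the endo meta path, -17.2 kcal/mol, and the exo meta path, -16.8 kcal/mol, about the same; the exo ortho path, -11.0 kcal/mol; the endo ortho path, -8.8 kcal/mol.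

Does the reaction energy go along with the barrier here?

Among the four paths, in four of the five pairs that differ in both, the lower barrier in electronic energy above the separated molecules at ωB97M-V/def2-TZVP//B3LYP-D3(BJ)/def2-SVP in the gas phase goes with the lower reaction energy between the separate, relaxed molecules of the two sides, in the other one with the higher; in one further pair the barrier differs though the reaction energy does not.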